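The ring of atoms in which the bonds change is read from the reaction as drawn: `C=C/[CH:9]=[N+:2](/C)[O-:7].C[C:5](C=O)=[CH2:1]>>C=C[C@@H:9]1[N:2](C)[O:7][C@@:5](C)(C=O)[CH2:1]1`. At the saddle point it holds five atoms: C9, N2, O7, C5 and C1. The step drawn here, read from left to right, is a 1,3-dipolar cycloaddition of a nitrone to an alkene.

In the left-hand molecule, N2 carries a formal positive charge, a methyl group and O7, which carries a formal negative charge. N2 is double-bonded to C9, and C9 bears a vinyl group and one hydrogen. The second molecule holds the double bond C1-C5: C1 is a methylene end, and C5 bears a methyl group and the formyl group. The drawing pairs the ends of the two molecules. C9-C1 forms and O7-C5 forms, which makes two new bonds. C9-N2 drops to a single bond, and C1-C5 drops to a single bond. The vinyl group stays on C9, while the methyl and formyl groups stay on C5, and the product is a saturated five-membered ring with a methyl group on N2.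

The saddle point treated here has the endo, s-cis shape, with formyl as the reference group. It and the minima on both sides were optimised at B3LYP-D3(BJ)/def2-SVP in the gas phase. Every other level below is a single point on those geometries. How high is the barrier at each level? What reaction energy comes with each? How far does each barrier stand from the one at the geometry's own level?

Unless something else is named, an energy here is an electronic energy at B3LYP-D3(BJ)/def2-SVP in the gas phase and a barrier is counted from the separated molecules. The calculation assigns this saddle point a barrier of 6.5 kcal/mol in electronic energy above the separated molecules at B3LYP-D3(BJ)/def2-SVP in the gas phase. The single points are taken one basis set and one functional after another, and the series opens with a barrier of 15.6 kcal/mol in electronic energy above the separated molecules at B3LYP/def2-SVP//B3LYP-D3(BJ)/def2-SVP in the gas phase. The other basis set gives a barrier of 15.5 kcal/mol in electronic energy above the separated molecules at B3LYP/6-31G(d)//B3LYP-D3(BJ)/def2-SVP in the gas phase. Keeping that basis set and turning to the other functional leads to a barrier of 7.8 kcal/mol in electronic energy above the separated molecules at M06-2X/6-31G(d)//B3LYP-D3(BJ)/def2-SVP in the gas phase.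

The two sides of the equation are the next question. On the same geometries, the step has a reaction energy that comes to -20.3 kcal/mol in electronic energy between the separate, relaxed molecules of the two sides at B3LYP-D3(BJ)/def2-SVP in the gas phase. The single points open with a reaction energy that comes to -13.4 kcal/mol in electronic energy between the separate, relaxed molecules of the two sides at B3LYP/def2-SVP//B3LYP-D3(BJ)/def2-SVP in the gas phase. Next comes a reaction energy that comes to -14.7 kcal/mol in electronic energy between the separate, relaxed molecules of the two sides at B3LYP/6-31G(d)//B3LYP-D3(BJ)/def2-SVP in the gas phase. The series closes with a reaction energy that comes to -31.9 kcal/mol in electronic energy between the separate, relaxed molecules of the two sides at M06-2X/6-31G(d)//B3LYP-D3(BJ)/def2-SVP in the gas phase.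

Now the barriers again, each set against the geometry's own level. At B3LYP-D3(BJ)/def2-SVP, in electronic energy, the D3(BJ) dispersion term lowers the barrier, counted from the separated molecules, by 9.1 kcal/mol. For the next level in the series, in electronic energy in the gas phase, the change from B3LYP-D3(BJ)/def2-SVP to B3LYP/6-31G(d)//B3LYP-D3(BJ)/def2-SVP raises the barrier, counted from the separated molecules, by 9.0 kcal/mol. For the remaining level, in electronic energy in the gas phase, the change from B3LYP-D3(BJ)/def2-SVP to M06-2X/6-31G(d)//B3LYP-D3(BJ)/def2-SVP raises the barrier, counted from the separated molecules, by 1.3 kcal/mol. Outside that comparison, ωB97M-V/def2-TZVP, which benchmarks usually find more accurate, gives this step a barrier of 12.1 kcal/mol and a reaction energy of -28.0 kcal/mol on the same geometries.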